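What does "the barrier" of the step below mean, when one saddle point can be quoted as several numbers?

In `O=C/[CH:7]=[CH:9]/C(F)(F)F` the double bond C7-C9 carries a carbonyl group on C7 and a trifluoromethyl group on C9. In `FC(F)(F)[C:8](=[O:5])[O:2][OH:3]` O3 carries H3 and is tied to O2, and O2 stands on C8, which also bears the doubly bonded O5 and a trifluoromethyl group. The step as drawn runs `O=C/[CH:7]=[CH:9]/C(F)(F)F.FC(F)(F)[C:8](=[O:5])[O:2][OH:3]>>O=C[C@@H:7]1[C@@H:9](C(F)(F)F)[O:3]1.FC(F)(F)[C:8]([OH:5])=[O:2]`. The step drawn here, read from left to right, is an epoxidation of an alkene by a peracid (the Prilezhaev reaction).

The drawing fixes the bond changes. C7-O3 and C9-O3 form, O3-O2 and O3-H3 break, and H3-O5 forms. C7-C9 drops to a single bond, O2-C8 rises to a double bond and C8-O5 drops to a single bond. In the transition state the carbonyl group on C7 is s-trans to the reacting double bond C7-C9.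

Four questions remain open. How high is this saddle point? From which starting point is it counted? What do other levels of theory give for it? Where does the step lead?

As a convention, barriers are counted from the separated molecules; unless something else is named they are given in electronic energy, in the gas phase, at ωB97M-V/def2-TZVP//B3LYP-D3(BJ)/def2-SVP. The calculation finds a 27.1 kcal/mol barrier in electronic energy above the separated molecules at ωB97M-V/def2-TZVP//B3LYP-D3(BJ)/def2-SVP in the gas phase.

The two partners also form a complex, and this minimum at the reactant end of the path offers a second starting point. The same saddle point carries a 31.9 kcal/mol barrier in electronic energy above the complex of the two partners at ωB97M-V/def2-TZVP//B3LYP-D3(BJ)/def2-SVP in the gas phase. Counted from the complex of the two partners the barrier in electronic energy at B3LYP-D3(BJ)/def2-SVP in the gas phase is 7.9 kcal/mol higher than counted from the separated molecules. One caution: in a basis of this size each partner borrows the other's basis functions once the two are close, which lowers the complex and the transition state by a few kcal/mol against the separated molecules (basis-set superposition).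

What do other levels of theory give on the same geometries? The barrier in electronic energy above the separated molecules in the gas phase, always with the saddle point and the minima on both sides as optimised at B3LYP-D3(BJ)/def2-SVP, comes to 14.1 kcal/mol at B3LYP-D3(BJ)/def2-SVP, 30.7 kcal/mol at M06-2X/def2-TZVP, 24.1 kcal/mol at ωB97X-D/6-311+G(d,p) and 27.1 kcal/mol at ωB97M-V/def2-TZVP. The shifts against the level of the geometries come next. In electronic energy in the gas phase, the change from B3LYP-D3(BJ)/def2-SVP to M06-2X/def2-TZVP//B3LYP-D3(BJ)/def2-SVP raises the barrier, counted from the separated molecules, by 16.7 kcal/mol. Likewise, in electronic energy in the gas phase, the change from B3LYP-D3(BJ)/def2-SVP to ωB97X-D/6-311+G(d,p)//B3LYP-D3(BJ)/def2-SVP raises the barrier, counted from the separated molecules, by 10.1 kcal/mol.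

Where does the step lead? The path shows a -53.9 kcal/mol reaction energy in electronic energy between the minima at the two ends of the path at B3LYP-D3(BJ)/def2-SVP in the gas phase. The same path shows a -54.5 kcal/mol reaction energy in electronic energy between the minima at the two ends of the path at ωB97M-V/def2-TZVP//B3LYP-D3(BJ)/def2-SVP in the gas phase.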